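The step is drawn as `[CH2:9]=[N+:8]=[N-:2].COC(=O)[C:6]1=[CH:7]C(=O)C=CC1=O>>COC(=O)[C@@:6]12C(=O)C=CC(=O)[C@@H:7]1[CH2:9][N:8]=[N:2]2`. The alkene partner, `COC(=O)[C:6]1=[CH:7]C(=O)C=CC1=O`, is a six-membered ring that carries two ketone carbonyl groups and two carbon-carbon double bonds, and the double bond that reacts joins C6 and C7. C6 bears the methyl ester group, and its other ring neighbour is a ketone carbonyl carbon. C7 bears one hydrogen, and its other ring neighbour is the second ketone carbonyl carbon. The remaining ring double bond lies between these two carbonyl carbons, on the far side of the ring from C6 and C7. The other partner is diazomethane, `[CH2:9]=[N+:8]=[N-:2]`. Its C9 is a methylene carbon with two hydrogens, its N8 is the central nitrogen with a formal positive charge, and its N2 is the terminal nitrogen with a formal negative charge.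

The step drawn here, read from left to right, is a 1,3-dipolar cycloaddition of a diazo compound to an alkene.

Two bonds form in this step. C9-C7 joins the methylene carbon to the alkene carbon that bears hydrogen, and N2-C6 joins the terminal nitrogen to the alkene carbon that bears the ester group. C9-N8 drops to a single bond, and C7-C6 drops to a single bond. N8-N2 is drawn as a double bond on both sides of the arrow. No bond breaks as drawn, and the formal charges on N8 and N2 are absent from the product, `COC(=O)[C@:6]12[N:2]=[N:8][CH2:9][C@H:7]1C(=O)C=CC2=O`. In that product, C6 and C7 belong both to the original six-membered ring and to a new ring running through C9, N8 and N2. C6 now carries the ester group, a ketone carbonyl carbon, C7 and N2, while C7 carries its hydrogen, the other ketone carbonyl carbon, C6 and C9. Both are drawn as stereocentres. The ester group, the two ketone carbonyl groups and the remaining ring double bond appear unchanged. At the saddle point, the reacting atoms form a ring of five atoms, and a carbonyl group conjugated with the reacting C6-C7 double bond is s-cis to that bond. The drawings settle which atoms become bonded. How far have C9-C7 and N2-C6 come at the saddle point, and where does this step stand among its like?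

At B3LYP-D3(BJ)/def2-SVP in the gas phase: electronic energies, counted from the complex of the two partners; a bond's progress is the share made of its change in Wiberg bond order between the path's two ends. This step's barrier is 7.5 kcal/mol and its reaction energy -18.6 kcal/mol. The saddle point in numbers: C9-C7 2.08 Å (bond order 0.43) and N2-C6 2.53 Å (bond order 0.18). The 657 steps of its class, computed alike, have a median of 34% for how far the two forming bonds have come at the saddle point, and eight of ten lie between 27% and 39%; here it is 30% on the mean: this step lies inside that span. These steps split at their median reaction energy, -23.3 kcal/mol: the more downhill half has its saddle points at a median of 32%, the other half at 37%: in this class the bonds have come less far at the saddle points of the more downhill steps; this step is of the less downhill half. Its class beside two others computed alike, in the order of their median reaction energies; each gives that median and the median of how far the bonds have come at the saddle points: a diimide reduction of an alkene, 222 steps: -71.4 kcal/mol, 21%; this step's class, 657 steps: -23.3 kcal/mol, 34%; a Diels-Alder reaction of an azine with an alkene, 210 steps: -7.0 kcal/mol, 42%. A next step of this step's class has 7 points to allow for around the class's median: eight of ten or more of its steps keep within that; less far the more downhill that next step is. For steps of this kind the more reliable ωB97M-V/def2-TZVP puts the reaction energy about 8 kcal/mol lower than B3LYP-D3(BJ)/def2-SVP does, which would make it about -27 kcal/mol for this step. At ωB97M-V/def2-TZVP the median reaction energy for this step's class would be about -31 kcal/mol in place of -23.3 kcal/mol. At ωB97M-V/def2-TZVP the median reaction energy for the Diels-Alder reaction of an azine with an alkene would be about -13 kcal/mol in place of -7.0 kcal/mol.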